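Question: which bonds change in the step `C[N@+:2](c1c(F)c(F)c(F)c(F)c1F)([CH2:9][C:7]#[CH:5])[O-:6]>>C[N:2](c1c(F)c(F)c(F)c(F)c1F)[O:6][CH:5]=[C:7]=[CH2:9]`, and what barrier does the calculation give for it? The step drawn here, read from left to right, is a [2,3] shift of propargylamine N-oxides to O-allenyl hydroxylamines. Answer: in the reactant, N2 carries four different groups: a methyl group, a pentafluorophenyl ring, the oxide oxygen O6 and the methylene carbon C9. N2 bears a formal positive charge, O6 a formal negative charge, and N2 is drawn as a stereocentre. The aromatic ring on N2 has six carbons: the one bonded to N2 carries no fluorine, and each of the other five carries one. C9 is joined to C7, and C7 is joined by a triple bond to the terminal carbon C5, which carries one hydrogen. The atoms O6, N2, C9, C7 and C5 form an open chain of five atoms, and the step joins its two ends. The C5-O6 bond forms. The C9-N2 bond breaks. C7-C9, single in the reactant, rises to a double bond. C5-C7, triple in the reactant, drops to a double bond. The product is a hydroxylamine with no formal charges, in which O6 is bonded to N2 and C5. C5, C7 and C9 make up its allene unit, with C7 as the central carbon and C9 as a terminal methylene. The barriers told here are electronic energies, all at B3LYP-D3(BJ)/def2-SVP; a barrier is counted from the reactant at its lowest located minimum; every structure stays as optimised in the gas phase; a solvent model changes the energy alone. For this step the calculation gives a barrier of 11.6 kcal/mol in the gas phase and of 12.8 kcal/mol in a conductor-like polarizable continuum model of toluene; that makes a shift of +1.2 kcal/mol. In the class as counted, 36 steps, the median shift of the barrier is +1.6 kcal/mol; eight of ten lie between +1.1 kcal/mol and +2.5 kcal/mol; this step, itself counted, lies within that span. When a further step of the class is taken up, the class's rule gives that step's barrier in the conductor-like model of toluene as the one in the gas phase plus 1.6 kcal/mol, in most cases within 0.9 kcal/mol, the span's greatest distance from the median; such a margin leaves the continuum model's own error aside; more than half of the median shift is margin here (0.9 kcal/mol of 1.6 kcal/mol): the direction carries to a further step, the size much less so. With this step's own numbers the rule reads 11.6 kcal/mol plus 1.6 kcal/mol, or 13.2 kcal/mol; the barrier computed in the conductor-like model of toluene is 12.8 kcal/mol, so that 0.4 kcal/mol lies between the two, inside the margin; the barrier in the gas phase, left as it is, lies 1.2 kcal/mol from the value computed in the conductor-like model of toluene.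

How often such an estimate holds was counted on some computed cases of the class; for further cases it may hold less often.

B3LYP-D3(BJ)/def2-SVP puts this step's gas-phase barrier too low: on the same geometries ωB97M-V/def2-TZVP gives 20.9 kcal/mol.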